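`CCOc1cc[c:9]([O:2]/[C:6](C(F)(F)F)=[N:7]/C)cc1`

Start at C6 in the left-hand structure: this carbon carries a trifluoromethyl group, a single bond to the oxygen O2 and a double bond to the nitrogen N7. N7 bears a methyl group. O2 links C6 to C9, a carbon of a benzene ring, and the ring has an ethoxy group on the carbon para to C9. The starting molecule is an aryl imidate, and the reaction as drawn is `CCOc1cc[c:9]([O:2]/[C:6](C(F)(F)F)=[N:7]/C)cc1>>CCOc1cc[c:9]([N:7](C)[C:6](C(F)(F)F)=[O:2])cc1`. As drawn, from left to right, this step is a Chapman rearrangement.

Both sides hold the same atoms, so nothing enters and nothing leaves. To follow the change with a pencil, trace the chain C9, O2, C6, N7 on the left-hand structure. The two ends of that chain are the atoms that become joined: C9-N7 forms. At the other side of the aryl carbon, C9-O2 breaks. The middle of the chain swaps its double bond: O2-C6 rises to a double bond, and C6-N7 drops to a single bond. No hydrogen changes place, and neither drawn structure has a formal charge. The trifluoromethyl group stays on C6, the methyl group stays on N7, and the ethoxy group stays on the ring, para to C9. The product, `CCOc1cc[c:9]([N:7](C)[C:6](=[O:2])C(F)(F)F)cc1`, is a tertiary amide: N7 now bears the aryl ring, the methyl group and the carbonyl carbon C6, and O2 is the carbonyl oxygen.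

Electronic energies in the gas phase, barriers from the reactant at its lowest located minimum; both levels on geometries from B3LYP-D3(BJ)/def2-SVP. At B3LYP-D3(BJ)/def2-SVP this step's barrier is 45.8 kcal/mol, at ωB97M-V/def2-TZVP 46.1 kcal/mol: a move by +0.3 kcal/mol. The 117 steps of its class computed alike show +0.3 kcal/mol in the median for that change, eight of ten between -0.8 kcal/mol and +1.3 kcal/mol: this step lies inside that span. Between B3LYP-D3(BJ)/def2-SVP and ωB97M-V/def2-TZVP the class's median move is small, +0.3 kcal/mol: on a next step of this class computed alike it is the allowance that counts: 1.1 kcal/mol around the barrier at B3LYP-D3(BJ)/def2-SVP with the median added, as in eight of ten or more of these steps. On this step itself 45.8 kcal/mol with the median added gives 46.1 kcal/mol, 0.0 kcal/mol from the 46.1 kcal/mol at ωB97M-V/def2-TZVP: within that allowance; without the median added the miss is 0.3 kcal/mol; this step is itself among the 117 steps counted.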